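Start with what hangs on the reacting atoms. In the azide `COC[N:3]=[N+:9]=[N-:7]`, N3 carries a methoxymethyl group, whose methylene carbon sits between N3 and the ether oxygen. N9, in the middle of the nitrogen chain, has a formal positive charge, and the end atom N7 has a formal negative charge and no substituent. In the alkyne `COCC[C:8]#[CH:2]`, C8 carries a methoxyethyl chain, with two methylene groups between C8 and the ether oxygen, and C2, at the end of the triple bond, carries one hydrogen. The reaction as drawn is `COC[N:3]=[N+:9]=[N-:7].COCC[C:8]#[CH:2]>>COCC[c:8]1[n:3](COC)[n:9][n:7][cH:2]1`. As drawn, from left to right, this step is a 1,3-dipolar cycloaddition of an azide to an alkyne. Two bonds form: N3-C8 joins the substituted nitrogen of the azide to the substituted carbon of the alkyne, and N7-C2 joins the end nitrogen to the carbon that bears hydrogen. N3-N9 drops to a single bond, and the C8-C2 triple bond drops to a double bond. The new ring in `COCC[c:8]1[cH:2][n:7][n:9][n:3]1COC` has five atoms, N3, N9, N7, C2 and C8, and its drawing has no formal charges. The methoxymethyl group on N3 and the methoxyethyl chain on C8 now stand on neighbouring ring atoms, and the hydrogen on C2 stands on the ring carbon next to N7. Both barriers are electronic energies in the gas phase, counted from the complex of the two partners, on geometries from B3LYP-D3(BJ)/def2-SVP. The barrier of this step: 21.4 kcal/mol at B3LYP-D3(BJ)/def2-SVP; 23.1 kcal/mol at B3LYP-D3(BJ)/def2-TZVP; the move, +1.7 kcal/mol. Among the 93 steps of its class computed alike the median move is +1.9 kcal/mol; between +1.3 kcal/mol and +2.4 kcal/mol lie eight of ten: this step lies inside that span. For a next step computed alike expect the barrier at B3LYP-D3(BJ)/def2-TZVP within 0.6 kcal/mol of its barrier at B3LYP-D3(BJ)/def2-SVP plus the class's median: no fewer than eight of ten counted steps lay within the allowance. If nothing is added, this step's barrier at B3LYP-D3(BJ)/def2-SVP is 1.7 kcal/mol off the one at B3LYP-D3(BJ)/def2-TZVP; once the median is added the distance is 0.2 kcal/mol (the sum: 23.3 kcal/mol): within the allowance. This step belongs to the 93 steps counted.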